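Which bonds have to be made and broken in `C[C:5]1=[CH:4][C@@H:8](C2OCCO2)[O:6]1>>C[C:5](/[CH:4]=[CH:8]/C1OCCO1)=[O:6]`? O6-C8 breaks, and no bond forms between atoms that were apart. The other changes fall on bonds already present.

What happens to those bonds as drawn? C5-C4 drops to a single bond. O6-C5 rises to a double bond. C4-C8 rises to a double bond. All four bonds that change lie in the ring of the reactant.

What does the reactant carry on that ring? The reactant `C[C:5]1=[CH:4][C@@H:8](C2OCCO2)[O:6]1` has a four-membered ring of O6, C5, C4 and C8, with the double bond between C5 and C4. C5 bears a methyl group. C4 bears one hydrogen. C8 bears one hydrogen and a five-membered ring with two oxygens, a dioxolane, attached through the carbon that lies between those two oxygens. No bond of the dioxolane ring changes in this step.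

What comes out at the other end? The product `C[C:5](=[O:6])/[CH:4]=[CH:8]/C1OCCO1` is an open chain. O6 stands on C5 alone, as the oxygen of a methyl ketone. C5 is joined to C4, and C4 to C8, which still bears the dioxolane ring. The double bond between C4 and C8 is drawn trans, with C5 on one side and the dioxolane ring on the other.

What becomes of the stereocentre? C8 is a stereocentre as drawn in the reactant. In the product C8 is a carbon of a double bond and bears three groups, so that stereocentre is gone.

What lies between the two ends? The calculation treats the opening as one step, with one saddle point and a minimum on each side.

No structure was relaxed in a solvent: each number there rests on single points at the gas-phase geometries and is set against the gas phase; energies are electronic, at B3LYP-D3(BJ)/def2-SVP, the barrier counted from the minimum at the reactant end of the path; 0.5 kcal/mol or less counts as about the same.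

For the opening of the ring, the calculation gives a barrier of 25.8 kcal/mol in the gas phase.

Acetonitrile lowers the barrier by 0.8 kcal/mol in the conductor-like model and lowers it by 0.6 kcal/mol in SMD.

Toluene lowers the barrier by 0.4 kcal/mol in the conductor-like model and lowers it by 0.3 kcal/mol in SMD: both count as about the same as in the gas phase.

Between the two solvents in the conductor-like model the barrier differs by 0.4 kcal/mol, which counts as about the same.

The charges are IAO charges.

The labelled atoms are C5, C4, C8 and O6, the ring atoms of the reactant as drawn, and the bonds that change at them are O6-C8, O6-C5, C4-C8 and C5-C4.

Signs aside, the labelled atoms bear 0.14 e more charge at the transition state than at the reactant end of the path.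

Of every 100 steps computed alike whose labelled atoms bear over 0.10 e more charge, signs aside, at the transition state, acetonitrile in the conductor-like model lowers the barrier in 64, leaves it about the same in 20 and raises it in 16: this step is one of the 64 with the lower barrier; in SMD acetonitrile lowers this step's barrier.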